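`Clc1ccc(/[CH:7]=[S+:6]/[O-:5])cc1.c1csc([C:8]#[CH:1])c1`

C7-C1 and O5-C8 are the two new bonds that this reaction has to make, and no bond breaks outright; in the same step C7-S6 drops to a single bond and C1-C8 drops to a double bond. The whole change is written `Clc1ccc(/[CH:7]=[S+:6]/[O-:5])cc1.c1csc([C:8]#[CH:1])c1>>Clc1ccc([C@@H:7]2[S:6][O:5][C:8](c3cccs3)=[CH:1]2)cc1`.

One reactant, `Clc1ccc(/[CH:7]=[S+:6]/[O-:5])cc1`, carries formal charges: S6 is positive and O5 is negative. S6 stands between O5 and C7 in a chain of three atoms, and C7 is the carbon end of that chain. C7 bears one hydrogen and a benzene ring, attached directly, and the ring has a chlorine para to C7. As drawn, this chlorophenyl group stands trans to O5 across the double bond of the chain.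

The other reactant, `c1csc([C:8]#[CH:1])c1`, is a thiophene with a triple bond on the ring carbon next to the ring sulfur. C8 is the alkyne carbon attached to the thiophene ring, and C1 is the terminal alkyne carbon, which bears a hydrogen.

The product, `Clc1ccc([C@@H:7]2[S:6][O:5][C:8](c3cccs3)=[CH:1]2)cc1`, holds a five-membered ring that runs C7, S6, O5, C8, C1 and back to C7. It carries no formal charges, and S6 sits in the ring with O5 and C7 as its two neighbours. The chlorophenyl group stays on C7, which also keeps its hydrogen and is now a stereocentre, drawn as a single enantiomer. The thiophene ring stays on C8, which is now bonded to the ring oxygen O5. C1 keeps its hydrogen, and the ring double bond joins it to C8. No atom of the benzene ring or the thiophene ring is among the labelled atoms.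

This reaction's class has a card, which rests on 44 reactions of our own computing; each is, as drawn, a 1,3-dipolar cycloaddition of a sulfine (a thiocarbonyl oxide) to an alkyne, and has a path that joins its two ends; all of them are computed here along the path that bonds the substituted carbon of the alkyne to the oxygen end of the dipole, and vary in the group trans to the oxygen on the thiocarbonyl S-oxide's hydrogen-bearing carbon and in the group on the triple bond. The level is ωB97M-V/def2-TZVP//B3LYP-D3(BJ)/def2-SVP in the gas phase, the energies are electronic, and a barrier counts from the separated molecules. The card's median barrier is 17.9 kcal/mol, and eight of ten of its barriers lie between 15.9 kcal/mol and 20.4 kcal/mol. As an estimate for a member left out, the median of the others has a mean absolute error of 1.3 kcal/mol; for 75% of the members it lies within two kcal/mol. For this reaction the estimate, the median of the other members, is 18.0 kcal/mol. The barrier from the calculation itself is 17.9 kcal/mol. Among the card's barriers this one lies inside the span that holds eight of ten. The estimate is 0.1 kcal/mol too high; this miss is smaller than the card's mean error, 1.3 kcal/mol. At the saddle point, for C7-C1 the card's middle eight tenths run from 2.06 Å to 2.24 Å, the card's estimate is 2.10 Å, the calculated length 2.06 Å; for O5-C8 the card's middle eight tenths run from 2.13 Å to 2.42 Å, the card's estimate is 2.35 Å, the calculated length 2.42 Å. The saddle point is early, judged by how far the bond changes have come.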